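In `c1ccc([C:8]2=[N:5][C@H:4](c3ccoc3)[CH2:9]2)cc1>>c1ccc([C:8](/[N:5]=[CH:4]/c2ccoc2)=[CH2:9])cc1`, C9-C4 breaks, C8-N5 drops to a single bond, N5-C4 rises to a double bond and C9-C8 rises to a double bond; no bond forms between atoms that are unbonded in the reactant. The reactant is a four-membered ring of one nitrogen and three carbons, and it holds a single carbon-nitrogen double bond. Going round it, C8 is joined to N5 and to C9, and C4 closes the ring between N5 and C9. C8 carries a phenyl ring and no hydrogen. C4 carries one hydrogen and a furan ring, bonded through a furan carbon that is not adjacent to the ring oxygen, and it is the molecule's one stereocentre, drawn with a defined configuration. C9 is a methylene carbon with two hydrogens and no other substituent. N5 carries nothing beyond its two ring neighbours. The product is an open chain, and the four-membered ring is gone. In it, C9 is a terminal methylene carbon, N5 stands between the two carbons it was already bonded to, and C4 has lost its stereocentre, its double bond to N5 being drawn in the (E) form.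

32 reactions that we have computed ourselves make up a card (the numbers of one class's reactions, counted together) of this reaction's class: each is, as drawn, a four-electron ring opening of a 1-azetine; they all start from a 1-azetine with a methoxy, phenyl or trifluoromethyl group at position 2 and an aryl or hetaryl group at position 4; for each the path counted is the one that forms the new carbon-nitrogen double bond in the (E) form. Energies are electronic energies at ωB97M-V/def2-TZVP//B3LYP-D3(BJ)/def2-SVP in the gas phase; a barrier counts from the minimum at the reactant end of the path. 31.5 kcal/mol is the card's median barrier, and 30.4 kcal/mol to 34.4 kcal/mol holds eight of ten of its barriers. As an estimate for a member left out, the median of the others has a mean absolute error of 1.6 kcal/mol; for 69% of the members it lies within two kcal/mol. The card's estimate for this reaction, made without it, comes to 31.7 kcal/mol. Calculated, this reaction's barrier is 31.3 kcal/mol. This barrier lies inside the span in which eight of ten of the card's barriers lie. The estimate stands 0.4 kcal/mol too high, which is smaller than the 1.6 kcal/mol that the card errs by on the mean. At the saddle point, for C9-C4 eight of ten of the card's reactions have 2.09 Å to 2.16 Å, the card estimates 2.10 Å, and the calculation gives 2.10 Å.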